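`COC(=O)C[C@@:3]1(c2ccccc2)[CH2:9][C:4](=O)[O:2]1`

A: The bonds at stake are C9-C3 and O2-C4 of `COC(=O)C[C@@:3]1(c2ccccc2)[CH2:9][C:4](=O)[O:2]1>>COC(=O)C[C:3](c1ccccc1)=[O:2].O=[C:4]=[CH2:9]`: two bonds to break, and none to make.

B: What stands at each end once they are gone?

A: C3 keeps the phenyl ring and the side chain with the ester group, and C3-O2 rises to a double bond. C9-C4 rises to a double bond in the second product. The four-membered ring of the reactant is gone. The step drawn here, read from left to right, is a [2+2] cycloreversion of a beta-lactone to a ketene and a carbonyl compound.

B: Where was the geometry found, and how high is the saddle point above the reactant?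

A: The saddle point and the minima on both sides were optimised at B3LYP-D3(BJ)/def2-SVP, and every other level here is a single point on those geometries. Unless something else is named, an energy here is an electronic energy at B3LYP-D3(BJ)/def2-SVP in the gas phase, and a barrier is counted from the reactant at its lowest located minimum. Computed in this way, the step has a 49.1 kcal/mol barrier in electronic energy above the reactant at its lowest located minimum at B3LYP-D3(BJ)/def2-SVP in the gas phase. Its two sides are separated by a 27.1 kcal/mol reaction energy in electronic energy between the separate, relaxed molecules of the two sides at B3LYP-D3(BJ)/def2-SVP in the gas phase.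

B: How far does that number differ from level to level? Start with a change of basis set alone.

A: The first single point yields a 49.3 kcal/mol barrier in electronic energy above the reactant at its lowest located minimum at B3LYP-D3(BJ)/6-31G(d)//B3LYP-D3(BJ)/def2-SVP in the gas phase. For the two sides it yields a 28.2 kcal/mol reaction energy in electronic energy between the separate, relaxed molecules of the two sides at B3LYP-D3(BJ)/6-31G(d)//B3LYP-D3(BJ)/def2-SVP in the gas phase. Set against B3LYP-D3(BJ)/def2-SVP, B3LYP-D3(BJ)/6-31G(d)//B3LYP-D3(BJ)/def2-SVP moves the barrier, counted from the reactant at its lowest located minimum, by 0.2 kcal/mol, which counts as about the same, both in electronic energy in the gas phase.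

B: And another functional on that same basis set?

A: That single point returns a 57.3 kcal/mol barrier in electronic energy above the reactant at its lowest located minimum at M06-2X/6-31G(d)//B3LYP-D3(BJ)/def2-SVP in the gas phase. Its figure for the two sides is a 32.5 kcal/mol reaction energy in electronic energy between the separate, relaxed molecules of the two sides at M06-2X/6-31G(d)//B3LYP-D3(BJ)/def2-SVP in the gas phase. Set against B3LYP-D3(BJ)/def2-SVP, M06-2X/6-31G(d)//B3LYP-D3(BJ)/def2-SVP raises the barrier, counted from the reactant at its lowest located minimum, by 8.2 kcal/mol, both in electronic energy in the gas phase.

B: Now a different functional on the basis set of the optimisation.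

A: Here the calculation arrives at a 55.1 kcal/mol barrier in electronic energy above the reactant at its lowest located minimum at PBE0-D3(BJ)/def2-SVP//B3LYP-D3(BJ)/def2-SVP in the gas phase. The two sides stand at a 35.3 kcal/mol reaction energy in electronic energy between the separate, relaxed molecules of the two sides at PBE0-D3(BJ)/def2-SVP//B3LYP-D3(BJ)/def2-SVP in the gas phase. Set against B3LYP-D3(BJ)/def2-SVP, PBE0-D3(BJ)/def2-SVP//B3LYP-D3(BJ)/def2-SVP raises the barrier, counted from the reactant at its lowest located minimum, by 6.0 kcal/mol, both in electronic energy in the gas phase.

B: Two levels remain, and they share one basis set. What does the first of them give?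

A: It comes to a 56.0 kcal/mol barrier in electronic energy above the reactant at its lowest located minimum at ωB97M-V/def2-TZVP//B3LYP-D3(BJ)/def2-SVP in the gas phase, and the two sides come to a 28.5 kcal/mol reaction energy in electronic energy between the separate, relaxed molecules of the two sides at ωB97M-V/def2-TZVP//B3LYP-D3(BJ)/def2-SVP in the gas phase. Set against B3LYP-D3(BJ)/def2-SVP, ωB97M-V/def2-TZVP//B3LYP-D3(BJ)/def2-SVP raises the barrier, counted from the reactant at its lowest located minimum, by 6.9 kcal/mol, both in electronic energy in the gas phase.

B: And the second?

A: The last single point has a 56.9 kcal/mol barrier in electronic energy above the reactant at its lowest located minimum at ωB97X-D/def2-TZVP//B3LYP-D3(BJ)/def2-SVP in the gas phase, with a 27.4 kcal/mol reaction energy in electronic energy between the separate, relaxed molecules of the two sides at ωB97X-D/def2-TZVP//B3LYP-D3(BJ)/def2-SVP in the gas phase for the two sides. Set against B3LYP-D3(BJ)/def2-SVP, ωB97X-D/def2-TZVP//B3LYP-D3(BJ)/def2-SVP raises the barrier, counted from the reactant at its lowest located minimum, by 7.8 kcal/mol, both in electronic energy in the gas phase.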